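`CC(C)=[C:9]1[O:3][C:8](=O)[C@H:6]1c1ncco1`

Reading the drawing for what sits at the reacting atoms: C6 carries one hydrogen and an oxazole ring, joined through the ring carbon between the oxazole oxygen and nitrogen. C8 carries an exocyclic carbonyl oxygen. C9 carries an exocyclic double bond to a carbon with two methyl groups. O3 has nothing beyond its two ring bonds. The labelled reaction: `CC(C)=[C:9]1[O:3][C:8](=O)[C@H:6]1c1ncco1>>CC(C)=[C:9]=[O:3].O=[C:8]=[CH:6]c1ncco1`. As drawn, from left to right, this step is a [2+2] cycloreversion of a 4-alkylidene beta-lactone to two ketenes.

The reactant is one molecule, built on a four-membered ring running C9, O3, C8, C6 and back to C9. O3 and C8 make up the ester link of the lactone, with C8 as its carbonyl carbon. C9 is bonded to O3 and C6 inside the ring, and its double bond to the dimethyl carbon lies outside the ring. C6 stands between C8 and C9 and is the one stereocentre, drawn with a set configuration.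

Two ring bonds are lost, and they lie opposite each other: C6-C9 breaks and C8-O3 breaks. Of the other two ring bonds, C6-C8 rises to a double bond and O3-C9 rises to a double bond. The ring is gone, and two separate molecules stand on the right. One is dimethylketene, `CC(C)=[C:9]=[O:3]`, in which C9 now bears O3 as a terminal oxygen through a double bond. The other is `O=[C:8]=[CH:6]c1ncco1`, in which C6 bears its hydrogen and oxazole ring and a double bond to C8, and C8 bears its carbonyl oxygen.

Counted from the reactant at its lowest located minimum: electronic energies, gas phase, geometries from B3LYP-D3(BJ)/def2-SVP throughout. This step's barrier is 59.0 kcal/mol at M06-2X/def2-TZVP and 59.6 kcal/mol at ωB97M-V/def2-TZVP: it moves by +0.6 kcal/mol. Among the 55 steps of its class computed alike the median move is +0.5 kcal/mol; between +0.1 kcal/mol and +1.0 kcal/mol lie eight of ten: this step lies inside that span. A small median move, +0.5 kcal/mol: what counts on a next step of this class computed alike is the allowance, 0.5 kcal/mol around the barrier at M06-2X/def2-TZVP with the median added: it held in eight of ten or more of these steps. On this step itself 59.0 kcal/mol with the median added gives 59.5 kcal/mol, 0.1 kcal/mol from the 59.6 kcal/mol at ωB97M-V/def2-TZVP: within that allowance; taken as it is, the barrier at M06-2X/def2-TZVP misses that at ωB97M-V/def2-TZVP by 0.6 kcal/mol; this step is one of the 55 steps counted.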